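`C[C:5]1=[C:7](c2ccco2)[O:8][C:1](=[O:3])[C:9]1=[O:4]`

A methyl group sits on C5 and a furyl group on C7, and these two carbons share the ring double bond. Next to C5 stands C9, which carries the carbonyl oxygen O4. C1 carries the carbonyl oxygen O3 and is joined to both O8 and C9, while O8 links C1 back to C7. The ring of the reactant has five members. The step as drawn is `C[C:5]1=[C:7](c2ccco2)[O:8][C:1](=[O:3])[C:9]1=[O:4]>>C[C:5]([C:7](c1ccco1)=[O:8])=[C:9]=[O:4].[C-:1]#[O+:3]`. As drawn, from left to right, this step is a loss of carbon monoxide from a furan-2,3-dione to an alpha-oxoketene. Two bonds break, O8-C1 and C1-C9, and C1 leaves with O3 as carbon monoxide. In the drawn structures O8-C7 rises to a double bond, C9-C5 rises to a double bond, C1-O3 rises to a triple bond and C5-C7 drops to a single bond.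

From the structures one would expect the polar O8-C1 bond to lengthen first, with the lone pair on O8 pushing into C7 as the electrons of C5-C7 shift toward C9. The forecaster reasoned that C1-C9 would let go only once ketene character had developed at C9. The path should then run in two recognisable stages, ring opening and then expulsion of carbon monoxide. The forecaster expected a central transition state, with the ring already open and carbon monoxide still partly attached. The forecaster argued that the methyl and furyl groups would help the barrier by donating electron density to the developing ketone and ketene.

Along the path, the level is B3LYP-D3(BJ)/def2-SVP in the gas phase and the energies are given in electronic energy, unless something else is named; a barrier is counted from the minimum at the reactant end of the path. For the changing bonds, the bond orders are of Wiberg's kind, in the IAO basis. Around C1 the two bonds to watch are O8-C1 and C1-C9: 3% into the stretch of the path in which the bonds change, the electronic energy at B3LYP-D3(BJ)/def2-SVP in the gas phase stands at 6.5 kcal/mol above the minimum at the reactant end of the path; O8-C1 is 1.48 Å long (bond order 0.88), C1-C9 is 1.65 Å long (0.83).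

Where does the transition state lie? The transition state comes at 55% of the stretch of the path in which the bonds change. As to its position, the blind forecast that the transition state would be central does not hold: judged by how far the bond changes have come, the transition state is late. The calculation gives a 34.7 kcal/mol barrier in electronic energy above the minimum at the reactant end of the path at B3LYP-D3(BJ)/def2-SVP in the gas phase. Beside it stands a 33.0 kcal/mol barrier in electronic energy above the minimum at the reactant end of the path at ωB97M-V/def2-TZVP//B3LYP-D3(BJ)/def2-SVP in the gas phase. The blind forecast of 31.0 kcal/mol for the barrier in electronic energy above the minimum at the reactant end of the path at B3LYP-D3(BJ)/def2-SVP in the gas phase lies 3.7 kcal/mol under the calculated value.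

Do O8-C1 and C1-C9 change together or one after the other? O8-C1 reaches half of its change at 27% of the stretch of the path in which the bonds change, and C1-C9 reaches half of its change at 42% of that stretch. The blind forecast that O8-C1 would change before C1-C9 along the path has these numbers leaning in its favour: they put O8-C1 ahead, though not by enough on every measure for a firm call. The forecast that the path would run in two stages does not hold: the path has a single stage.

Back at C1, the bonds to read are O8-C1 and C1-C9: 74% into the stretch of the path in which the bonds change, the electronic energy at B3LYP-D3(BJ)/def2-SVP in the gas phase stands at 33.4 kcal/mol above the minimum at the reactant end of the path; O8-C1 is 2.29 Å long (bond order 0.13), C1-C9 is 2.43 Å long (0.13). The point at 74% of that stretch is not the path's end: its energy stands 9.1 kcal/mol above the minimum at the product end of the path. The calculation ends on a reaction energy in electronic energy between the minima at the two ends of the path at B3LYP-D3(BJ)/def2-SVP in the gas phase that comes to 24.3 kcal/mol. On the same geometries the more reliable ωB97M-V/def2-TZVP gives this step a reaction energy of +16.8 kcal/mol.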